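`O=[C:3]=[C:9](F)F.FC(F)(F)[C:5]#[CH:8]>>O=[C:3]1[C:9](F)(F)[CH:8]=[C:5]1C(F)(F)F`

`N#CC[C:9](CC#N)=[C:3]=O.FC(F)(F)[C:5]#[CH:8]>>N#CC[C:9]1(CC#N)[C:3](=O)[C:5](C(F)(F)F)=[CH:8]1`

Each of the two reactions drawn here, read from left to right, is a [2+2] cycloaddition of a ketene with an alkyne to a cyclobutenone.

Both reactions use the same terminal alkyne: C5 carries the trifluoromethyl group and C8 carries the hydrogen atom. Both also use a ketene, in which C3 is double-bonded to oxygen on one side and to C9 on the other. In the fluoro member and in the cyanomethyl member alike, two bonds form, C9-C8 and C3-C5, so C9 of the ketene joins the hydrogen-bearing end of the alkyne and C3 joins the end bearing the trifluoromethyl group. No bond is drawn as broken outright; C9-C3 drops to a single bond, and the triple bond C5-C8 becomes a double bond. The one group that is changed stands on C9, an atom that gains a bond and is itself bonded to C3. In the fluoro member C9 bears two fluorine atoms. In the cyanomethyl member C9 bears two cyanomethyl groups, each attached through its methylene carbon and ending in a cyano group. Each product is a cyclobutenone, a four-membered ring with a ketone carbonyl. The ring of either product runs through C3, C9, C8 and C5: C3 is the carbonyl carbon, C9 is a saturated carbon holding the two fluorine atoms or the two cyanomethyl groups, and C5 and C8 are joined by the ring double bond, with the trifluoromethyl group on C5 and hydrogen on C8.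

Each structure is the one optimised in the gas phase, with the solvent model added by a single-point calculation; for either member a barrier is the height above the separated molecules; the numbers compared are electronic energies at B3LYP-D3(BJ)/def2-SVP; a gap is called only where it is larger than 1.0 kcal/mol. In the gas phase, the fluoro member has a barrier of 7.5 kcal/mol and the cyanomethyl member one of 21.4 kcal/mol, a gap of 13.9 kcal/mol with the fluoro member as the lower. In a conductor-like polarizable continuum model of toluene the calculation gives 7.0 kcal/mol for the fluoro member and 21.2 kcal/mol for the cyanomethyl member: the fluoro member has the lower barrier, by 14.2 kcal/mol. Between the gas phase and the conductor-like model of toluene the two barriers move by -0.5 kcal/mol (the fluoro member) and -0.2 kcal/mol (the cyanomethyl member); the cyanomethyl member's barrier less the fluoro member's makes a gap of +13.9 kcal/mol before the change and of +14.2 kcal/mol after, a move of 0.3 kcal/mol. Among 66 counted pairs that 59 reactions of the class form, a barrier's move has a median size of 0.8 kcal/mol, a gap's move one of 0.3 kcal/mol, and eight of ten gaps move by no more than 0.8 kcal/mol; where the gap is called in the gas phase, in 57 pairs, the order holds in the conductor-like model of toluene in 56, turns in none and is too close to call in 1; this pair is one of those counted. Where a further pair of the class comes in, the gap in the gas phase stands for the gap in the conductor-like model of toluene, give or take 0.8 kcal/mol in eight cases of ten; a single barrier is another matter: its median move, 0.8 kcal/mol, is at least twice the gap's, 0.3 kcal/mol; none of these numbers says how accurate the continuum model is. Worked on this pair: a move of 0.3 kcal/mol, within the allowance of 0.8 kcal/mol; and the order stands: the lower barrier is the fluoro member's in the gas phase and in the conductor-like model of toluene.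

How often such an estimate holds was counted on some computed cases of the class; for further cases it may hold less often.

With the geometries unchanged, a better level, ωB97M-V/def2-TZVP, gives gas-phase barriers of 13.0 kcal/mol for the fluoro member and 29.8 kcal/mol for the cyanomethyl member.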